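`COC/[CH:6]=[CH:7]/[CH2:3][B:5](C)C`

The two bonds at issue, one to make and one to break, are B5-C6 and B5-C3 in `COC/[CH:6]=[CH:7]/[CH2:3][B:5](C)C>>COC[C@H:6]([CH:7]=[CH2:3])[B:5](C)C`. The step drawn here, read from left to right, is a 1,3-borotropic shift of an allylboron compound. On the left stands an open-chain alkene: C6 and C7 share the double bond, drawn trans. C6 carries one hydrogen and a methoxymethyl group, and C7 carries one hydrogen and the methylene carbon C3. C3 holds boron B5, which bears two methyl groups. On the right stands an isomer with a terminal vinyl group. B5-C6 forms as a new bond and B5-C3 breaks: boron passes from C3 to C6. C3-C7 rises to a double bond, and C7-C6 drops to a single bond. C3 ends as a methylene end with no boron on it. C6 now holds four different groups, namely hydrogen, the methoxymethyl group, boron with its two methyl groups, and the vinyl group of C7 and C3; it is a stereocentre, drawn in one configuration. Reaction energies are differences between the reactant and the product, each at its lowest located minimum; the energies are electronic, in the gas phase; one set of geometries, optimised at B3LYP-D3(BJ)/def2-SVP, serves both levels. This step's reaction energy is 1.6 kcal/mol at B3LYP/def2-SVP and 0.1 kcal/mol at B3LYP-D3(BJ)/def2-SVP; that is a shift of -1.5 kcal/mol. Among the 211 steps counted for this class, the median shift is -1.9 kcal/mol and eight of ten fall between -2.9 kcal/mol and -0.8 kcal/mol; this step, one of those counted, lies inside that span. For a further step of this class, the reaction energy at B3LYP-D3(BJ)/def2-SVP is estimated as the one at B3LYP/def2-SVP less 1.9 kcal/mol, usually to within 1.1 kcal/mol (how far the span above reaches from its median); the margin tells how well the one level can stand in for the other in this class, not how accurate either is. Applied to this step, the rule turns 1.6 kcal/mol into -0.3 kcal/mol (less 1.9 kcal/mol); the value computed at B3LYP-D3(BJ)/def2-SVP is 0.1 kcal/mol, a gap of 0.4 kcal/mol, inside the margin.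

How often such an estimate holds was counted on some computed cases of the class; for further cases it may hold less often.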